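Start with what the drawing alone can tell. The diene is `[CH2:1]=[CH:4]/[CH:9]=[CH:8]/F`, with its fluorine on C8 and a methylene end at C1. Two aldehydes meet it, in `F/[CH:8]=[CH:9]/[CH:4]=[CH2:1].Clc1ccccc1[CH:2]=[O:7]>>F[C@@H:8]1[CH:9]=[CH:4][CH2:1][O:7][C@H:2]1c1ccccc1Cl` and in `F/[CH:8]=[CH:9]/[CH:4]=[CH2:1].COC(OC)[CH:2]=[O:7]>>COC(OC)[C@@H:2]1[C@@H:8](F)[CH:9]=[CH:4][CH2:1][O:7]1`. In both, C2 is the carbonyl carbon and O7 its oxygen. C8-C2 forms and C1-O7 forms, so a six-membered ring closes through C8, C9, C4, C1, O7 and C2. C2-O7, C1-C4 and C8-C9 drop to single bonds, and C9-C4 rises to a double bond. One thing differs: the group on C2, which is 2-chlorophenyl in one member and dimethoxymethyl in the other. It sits directly on an atom that gains a bond.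

What should a change at that position do? The forecaster reasoned that the 2-chlorophenyl ring would lose conjugation with the carbonyl as C2 turned tetrahedral. It thought the ortho chlorine would also get in the way around C2. The forecaster argued that the two oxygens of the dimethoxymethyl group would pull electron density from C2 and make it more electrophilic. It expected no conjugation to be given up there. It judged that the methoxy arms could rotate away from the diene. The forecaster concluded that the dimethoxymethyl member would have the lower barrier. It also guessed how wide the gap would be.

The setting, unless another is named: electronic energy, ωB97M-V/def2-TZVP//B3LYP-D3(BJ)/def2-SVP, the gas phase, with a barrier measured from the separated molecules. Each member's transition state is the exo one; the endo paths are not compared here. The blind forecast that the dimethoxymethyl member would have the lower barrier holds: the barrier in electronic energy above the separated molecules at ωB97M-V/def2-TZVP//B3LYP-D3(BJ)/def2-SVP in the gas phase for the 2-chlorophenyl member, 27.6 kcal/mol, is higher than that for the dimethoxymethyl member, 22.7 kcal/mol. The size of the gap: the blind forecast of 2.5 kcal/mol for the gap by which the dimethoxymethyl member would lie below the other, both barriers taken in electronic energy above the separated molecules at ωB97M-V/def2-TZVP//B3LYP-D3(BJ)/def2-SVP in the gas phase, came out 2.4 kcal/mol too small. From one member to the other, the barrier in electronic energy above the separated molecules at ωB97M-V/def2-TZVP//B3LYP-D3(BJ)/def2-SVP in the gas phase of the dimethoxymethyl member lies 4.9 kcal/mol below that of the 2-chlorophenyl member.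

A barrier is one figure, though, and a sceptic next wants to know what the bonds are doing at the transition state. The terms have to be fixed for that: by bond order is meant the Wiberg bond order in the IAO basis, by charge the IAO charge, at B3LYP-D3(BJ)/def2-SVP.

Which bond comes under suspicion? C8-C2 ends on the very carbon that carries the varied group. Do that bond, or the charges on the reacting atoms, differ between the members? The two members are about the same in the share of its change in bond order that C8-C2 has made, the charge on C8, the charge on C1, the charge on C2 and the charge on O7, all at the transition state.

That leaves C1-O7, whose oxygen is attached to C2. How far has it come in each member? The share of its change in bond order that C1-O7 has made at the transition state of the 2-chlorophenyl member, 45%, is larger than that at the transition state of the dimethoxymethyl member, 36%. Does the 2-chlorophenyl member have one of its two new bonds out in front? At the transition state of the 2-chlorophenyl member, C1-O7 and C8-C2 are about equally far along.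

Where does each path arrive? Both products hold the new ring, with fluorine on C8 and the varied group on C2, and the energy of the whole step remains to be asked about. The reaction energy in electronic energy between the separate, relaxed molecules of the two sides at ωB97M-V/def2-TZVP//B3LYP-D3(BJ)/def2-SVP in the gas phase for the dimethoxymethyl member, -29.2 kcal/mol, is lower than that for the 2-chlorophenyl member, -25.3 kcal/mol.

One question remains: how much do the barriers hang on the method used for the energy? The barrier in electronic energy above the separated molecules at B3LYP-D3(BJ)/def2-SVP in the gas phase for the 2-chlorophenyl member, 21.6 kcal/mol, is higher than that for the dimethoxymethyl member, 15.7 kcal/mol.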